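`CCOC(=O)[C:6]1=[CH:9][C@H:4]2CC[C@@H:7]1[C:3]2=[O:5]`

The bonds that must break are C4-C3 and C7-C3, the two links of the carbonyl carbon C3 to the rest of the skeleton in `CCOC(=O)[C:6]1=[CH:9][C@H:4]2CC[C@@H:7]1[C:3]2=[O:5]>>CCOC(=O)[C:6]1=[CH:7]CC[CH:4]=[CH:9]1.[C-:3]#[O+:5]`. The step drawn here, read from left to right, is a cheletropic loss of carbon monoxide from a cyclic ketone to a diene. The reactant is a bridged bicyclic ketone. Its six-membered carbocycle runs through C6, C9, C4, two methylene groups and C7, and C3 spans C4 and C7 as a one-atom bridge carrying the carbonyl oxygen O5. C4 and C7 are the bridgeheads, each bearing one hydrogen and each a stereocentre as drawn. C9 bears one hydrogen and is double-bonded to C6, and C6 carries the ethyl ester group. Two molecules stand on the product side. One is carbon monoxide, with C3 and O5 drawn triply bonded, a negative formal charge on C3 and a positive one on O5. The other is a monocyclic ethyl ester, a six-membered ring with two double bonds. C4-C9 rises to a double bond, C6-C7 rises to a double bond, and C9-C6 drops to a single bond. The diene runs C7, C6, C9, C4, with the ester group on the inner carbon C6 and with C4 and C7 as its two ends. Both levels are run on one set of geometries, from B3LYP-D3(BJ)/def2-SVP; electronic energies in the gas phase are used throughout; each reaction energy is taken between the separate, relaxed molecules of the two sides. This step's reaction energy reads 4.4 kcal/mol at M06-2X/def2-TZVP and 6.8 kcal/mol at ωB97M-V/def2-TZVP: a shift of +2.4 kcal/mol. In this class, with 454 steps counted, the median shift is +1.8 kcal/mol and eight of ten fall between +1.0 kcal/mol and +2.6 kcal/mol; this step, one of those counted, lies inside that span. As to a further step of the class, the estimate of the reaction energy at ωB97M-V/def2-TZVP is the value at M06-2X/def2-TZVP plus 1.8 kcal/mol, with a margin of 0.8 kcal/mol (how far the span above reaches from its median); it is the shift's spread that the margin measures: how near either level comes to the true value is another matter. Worked on this step, 4.4 kcal/mol plus 1.8 kcal/mol makes 6.2 kcal/mol, against 6.8 kcal/mol at ωB97M-V/def2-TZVP, a gap of 0.6 kcal/mol, inside the margin.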